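`FC(F)(F)c1ccc([C@H:9]([F:6])[CH2:3][SiH3:5])cc1`

On C9 of the reactant `FC(F)(F)c1ccc([C@H:9]([F:6])[CH2:3][SiH3:5])cc1` sit three groups besides C3: F6, one hydrogen and a benzene ring. That ring carries a trifluoromethyl group para to C9. C9 is a stereocentre as drawn. Its neighbour C3 is a methylene carbon, bonded to C9 and to Si5, and Si5 carries three hydrogens besides C3. Note to self: F6 and Si5 stand on neighbouring carbons, F6 on C9 and Si5 on C3. The products are `[F:6][SiH3:5]`, a fluorosilane, and `FC(F)(F)c1ccc([CH:9]=[CH2:3])cc1`, a styrene with the same trifluoromethyl group para to its vinyl group. One molecule goes in, two come out.

As drawn, from left to right, this step is a four-centre beta-elimination of a 2-substituted ethylsilane.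

Now the bookkeeping, atom by atom. Si5-F6 is the new bond. Si5-C3 breaks, and C9-F6 breaks. One bond forms and two break among these labels. C3-C9 rises to a double bond, and that is the vinyl group of the product.

Check the neighbours of each labelled atom. Si5 starts with C3 and three hydrogens and ends with F6 and the same three hydrogens, which still makes four neighbours. C9 starts with F6, C3, a hydrogen and the ring, and ends with C3, that hydrogen and the ring. Its stereocentre is gone in the product. C3 starts with Si5, C9 and two hydrogens, and ends with C9 and those two hydrogens. No hydrogen moves anywhere in this step.

Careful when reading the labels: the reactant holds four fluorine atoms, and F6 is the only one that changes partner. The fluorine in the silane product is the one from C9. The three fluorines of the trifluoromethyl group stay on their carbon, and that group passes through unchanged, as does the benzene ring. The reacting atoms are C9, C3, Si5 and F6, and the aryl group stays on C9 throughout.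

At B3LYP-D3(BJ)/def2-SVP in the gas phase: electronic energies, counted from the minimum at the reactant end of the path; a bond's progress is the share made of its change in Wiberg bond order between the path's two ends. The step has a barrier of 32.5 kcal/mol and a reaction energy of -15.5 kcal/mol. The saddle point has Si5-F6 at 1.88 Å (bond order 0.35), Si5-C3 at 2.07 Å (bond order 0.58) and C9-F6 at 1.92 Å (bond order 0.30). There the three forming and breaking bonds have come 50% of their way on the mean; in its class, 117 steps computed alike, the median is 54% and eight of ten lie between 51% and 58%: this step lies at the lower edge of that span, within a point of its end. These steps split at their median reaction energy, -7.2 kcal/mol: the more downhill half has its saddle points at a median of 54%, the other half at 55%: within a point of each other: in this class the two halves do not part; this step is of the more downhill half. Three classes computed alike, in the order of their median reaction energies, each with that median and with the median of how far the bonds have come at its saddle points: 35 steps of the kind a 1,3-dipolar cycloaddition of a nitrile ylide to an imine: -56.2 kcal/mol, 26%; 179 steps of the kind a [4+2] cycloaddition of an alpha-oxoketene with a carbonyl compound to a 1,3-dioxin-4-one: -23.6 kcal/mol, 23%; this step's own class, 117 steps: -7.2 kcal/mol, 54%. Eight of ten or more of the steps of this step's class keep within 4 points of its median; allow for as much on a next step of the class.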